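`[Cl:3][C:4][Cl:8].CC(C)(C)OC(C)(C)[C:7]#[CH:2]>>CC(C)(C)OC(C)(C)[C:7]1=[CH:2][C:4]1([Cl:3])[Cl:8]`

`[Cl:3][C:4][Cl:8].CC(C)(c1ccc(Br)cc1)[C:7]#[CH:2]>>CC(C)(c1ccc(Br)cc1)[C:7]1=[CH:2][C:4]1([Cl:3])[Cl:8]`

The two reactions shown share their class: either one, taken from left to right as drawn, is an addition of a singlet carbene to an alkyne (a cyclopropene forms).

Common to the tert-butoxy member and the 4-bromophenyl member are the carbene on the left-hand side, in which C4 is bonded to Cl3 and Cl8, and the alkyne end of the second molecule, in which C2 bears a hydrogen and is triply bonded to C7. On the right-hand side of each reaction stands one molecule, a cyclopropene with a three-membered ring. The right-hand side has two bonds that the left-hand side has not, C4-C2 and C4-C7, and these close the ring of C2, C4 and C7. What is gone is one of the three bonds between C2 and C7, which are joined by a double bond on the right-hand side. The two members differ in one group. C7 bears a carbon that also carries two methyl groups, and this carbon holds the changed group: a tert-butoxy group, attached through its oxygen, in the tert-butoxy member, and a 4-bromophenyl group, attached through a ring carbon, in the 4-bromophenyl member. The changed group stands further off from the atoms whose bonds change: one carbon lies between it and C7. On the left-hand side that carbon links it to the alkyne, and on the right-hand side to the ring.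

At neither level is a structure relaxed again: reactants and products stand as optimised at B3LYP-D3(BJ)/def2-SVP; lower means further towards the negative; at 1.0 kcal/mol or less apart, two reaction energies are too close to call; what is compared throughout is the electronic reaction energy in the gas phase; both reaction energies are defined alike: the difference between the separate, relaxed molecules of the two sides, with the left-hand side subtracted. The reaction energies at B3LYP/def2-SVP are -67.7 kcal/mol (the tert-butoxy member) and -66.6 kcal/mol (the 4-bromophenyl member), so that the tert-butoxy member lies 1.1 kcal/mol lower. At B3LYP-D3(BJ)/def2-SVP the tert-butoxy member shows a reaction energy of -75.1 kcal/mol, the 4-bromophenyl member one of -74.1 kcal/mol; with a difference of 1.0 kcal/mol no lower member is named. Subtracting the tert-butoxy member's reaction energy from the 4-bromophenyl member's gives the energy of a formal exchange: the 4-bromophenyl member's reaction forwards, the tert-butoxy member's backwards. The step from B3LYP/def2-SVP to B3LYP-D3(BJ)/def2-SVP changes the reaction energy of the tert-butoxy member by -7.4 kcal/mol and that of the 4-bromophenyl member by -7.5 kcal/mol; the difference between the two changes by 0.1 kcal/mol, from +1.1 kcal/mol to +1.0 kcal/mol. From 135 reactions of this class 177 pairs were formed and counted: signs aside, the median is 4.7 kcal/mol for a reaction energy's shift and 0.4 kcal/mol for a difference's change, and 1.0 kcal/mol bounds the change in eight pairs out of ten; for the 55 pairs that can be ranked at B3LYP/def2-SVP, the ranking at B3LYP-D3(BJ)/def2-SVP is the same in 42, reversed in 1 and too close to call in 12; this pair was itself counted. Looking ahead to the next pair of this class, take the difference at B3LYP-D3(BJ)/def2-SVP to be its value at B3LYP/def2-SVP: within 1.0 kcal/mol of that value eight times out of ten; the lower member stays the lower in 42 of 55 pairs that can be ranked; one reaction energy alone shifts by 4.7 kcal/mol in the median, at least double the 0.4 kcal/mol of a difference; the accuracy of either level is not what these counts test. For this pair the rule is off by 0.1 kcal/mol, a miss within the 1.0 kcal/mol that covers eight pairs in ten; and a ranking is possible at B3LYP/def2-SVP (the tert-butoxy member lower) but not at B3LYP-D3(BJ)/def2-SVP.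

How often such an estimate holds was counted on some computed cases of the class; for further cases it may hold less often.

The reaction energies are better taken from ωB97M-V/def2-TZVP, which on the same geometries gives -68.9 kcal/mol for the tert-butoxy member and -67.9 kcal/mol for the 4-bromophenyl member.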